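On seeing the two structures, the forecaster thought of a ring-forming addition in which a four-carbon unsaturated chain meets a double bond inside a lactone ring. The drawn reaction is `CC(=O)O/[CH:2]=[CH:6]\[CH:3]=[CH2:8].O=C1OC[CH:4]=[CH:7]1>>CC(=O)O[C@@H:2]1[CH:6]=[CH:3][CH2:8][C@H:7]2C(=O)OC[C@@H:4]12`. To fix the names: partner A is `[CH2:8]=[CH:3]/[CH:6]=[CH:2]\OC(C)=O`, which bears C2, C3, C6 and C8, and partner B is `O=C1[CH:7]=[CH:4]CO1`, which bears C4 and C7. As drawn, an acetoxy group sits on C2, at one end of the chain that runs from C2 over C6 and C3 to C8. C7 is joined to the lactone carbonyl carbon, and C4 to the methylene group next to the ring oxygen. C8-C7 forms and C2-C4 forms, so a new carbocycle is fused onto the lactone of five atoms.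

The forecaster reasoned that the acetoxy oxygen would push electron density toward C8, the unsubstituted end of the chain. It reasoned that C4 would be the stronger acceptor site of the lactone double bond and that C7 would carry a smaller share of the empty orbital. The best donor end and the best acceptor end would then be left unpaired in this orientation. The forecaster concluded that the two new bonds should therefore differ in length only by a small margin, and that the mismatch would add something to the barrier. It expected the approach at the substituted carbon C2 to be the harder one, so that C2-C4 should be the longer of the two contacts and C8-C7 the shorter. The forecaster judged the lactone to be a moderately activated reaction partner, helped by the oxygen substituent on the chain, and it expected the mismatch to offset part of that help in the enthalpy of activation. With two bonds developed to a like degree, the transition state should in the forecaster's view be central along the path.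

The calculation locates an endo saddle point in which the reacting atoms form a ring of six atoms, and the path runs in one stage. Its character as a saddle point is marked by a single imaginary frequency of 525i cm-1. The geometry is the natural place to begin. The optimised structure has C8-C7 measuring 2.29 Å at the transition state. The forecast of 2.18 Å for C8-C7 is 0.11 Å shorter than the calculated value and counts as a hit. The other contact appears as C2-C4 measuring 2.17 Å. For this second distance, the forecast of 2.32 Å for C2-C4 is 0.15 Å longer than the calculated value and counts as a hit. The forecast order of the two lengths does not hold, however: C2-C4 is the shorter contact and C8-C7 the longer.

Energies need a convention: the level is ωB97M-V/def2-TZVP//B3LYP-D3(BJ)/def2-SVP in the gas phase and the energies are given in enthalpy, unless something else is named; a barrier is counted from the separated molecules. How the height of the saddle point depends on the functional can be stated directly: on the geometries optimised at B3LYP-D3(BJ)/def2-SVP, the saddle point's and those of the minima on both sides, the barrier in enthalpy above the separated molecules in the gas phase comes to 16.5 kcal/mol at B3LYP-D3(BJ)/def2-SVP, 18.5 kcal/mol at M06-2X/6-31G(d), 23.0 kcal/mol at ωB97X-D/6-311+G(d,p), 25.3 kcal/mol at ωB97X-D/def2-TZVP and 23.2 kcal/mol at ωB97M-V/def2-TZVP. Regarding that final value, the blind forecast of 21.5 kcal/mol for the barrier in enthalpy above the separated molecules at ωB97M-V/def2-TZVP//B3LYP-D3(BJ)/def2-SVP in the gas phase lies 1.7 kcal/mol under the calculated value and counts as a hit. The product side is reached with a reaction energy in enthalpy between the separate, relaxed molecules of the two sides at ωB97M-V/def2-TZVP//B3LYP-D3(BJ)/def2-SVP in the gas phase that comes to -39.3 kcal/mol.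

What the climb consists of is shown by a decomposition of the electronic energy: the 24.1 kcal/mol of electronic energy to distort partner A, the 11.4 kcal/mol of electronic energy to distort partner B and the electronic interaction energy of -20.0 kcal/mol between them add up to the barrier of 15.5 kcal/mol in electronic energy above the separated molecules at B3LYP-D3(BJ)/def2-SVP in the gas phase.

There remains the question of where along the path the saddle point lies. A note on terms comes in here: by bond order is meant the Wiberg bond order in the IAO basis, by charge the IAO charge, at B3LYP-D3(BJ)/def2-SVP. In these terms C8-C7 stands at 33% of its change in bond order at the transition state, and C2-C4 stands at 40% of its change in bond order. Across the pair, the two forming bonds have made 36% of their change in bond order on average. The analysis also yields a synchronicity of 0.91 at the transition state. On the placement of the saddle point along the path, the blind forecast that the transition state would be central does not hold: this is an early transition state.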